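`Fc1ccc([C+]([CH:8]=[CH2:7])[CH:1]=[CH2:2])cc1>>Fc1ccc(C2=[CH:1][CH2:2][CH2:7][CH+:8]2)cc1`

`COc1ccc([C+]([CH:8]=[CH2:7])[CH:1]=[CH2:2])cc1>>COc1ccc(C2=[CH:1][CH2:2][CH2:7][CH+:8]2)cc1`

The two reactions drawn here belong to one class: read from left to right, each is a 4 pi electrocyclic ring closure of a pentadienyl cation.

The 4-fluorophenyl member and the 4-methoxyphenyl member share one reacting frame. In each reactant, a central carbon carries the formal positive charge and three substituents: a vinyl group made up of C1 and C2, a second vinyl group made up of C8 and C7, and a para-substituted phenyl ring. The terminal methylene carbons C2 and C7 are the atoms that join: the bond C7-C2 forms, and no bond breaks. In the same step, C1-C2 drops to a single bond and C7-C8 drops to a single bond. C1 ends up doubly bonded to the central carbon, and C8 bears the formal positive charge as drawn. Each product holds a five-membered carbon ring with one ring double bond, and the phenyl ring remains attached to that double bond. The one group that differs is the para substituent of the phenyl ring: a fluorine atom in the 4-fluorophenyl member, a methoxy group in the 4-methoxyphenyl member. It sits on the phenyl carbon opposite the one attached to the central carbon, further off than any atom next to C1, C2, C7 or C8.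

All barriers here are electronic energies in the gas phase; each structure is the one optimised at B3LYP-D3(BJ)/def2-SVP, whatever the level of its energy; at 1.0 kcal/mol or less a gap counts as too close to call; both members' barriers are counted from the reactant at its lowest located minimum. At B3LYP-D3(BJ)/def2-SVP one finds a barrier of 14.9 kcal/mol for the 4-fluorophenyl member and of 18.9 kcal/mol for the 4-methoxyphenyl member: the two lie 4.0 kcal/mol apart, and the 4-fluorophenyl member has the lower barrier. At B3LYP-D3(BJ)/def2-TZVP the barrier is 15.0 kcal/mol for the 4-fluorophenyl member and 19.2 kcal/mol for the 4-methoxyphenyl member; the 4-fluorophenyl member's is the lower by 4.2 kcal/mol. Set against B3LYP-D3(BJ)/def2-SVP, B3LYP-D3(BJ)/def2-TZVP moves the 4-fluorophenyl member's barrier by +0.1 kcal/mol and the 4-methoxyphenyl member's by +0.3 kcal/mol; the gap, the 4-methoxyphenyl member's barrier less the 4-fluorophenyl member's, goes from +4.0 kcal/mol to +4.2 kcal/mol: a move of 0.2 kcal/mol. Across 72 counted pairs of 38 reactions in this class, 0.2 kcal/mol is the median size of a barrier's move and 0.3 kcal/mol that of a gap's; eight of ten gaps move by 0.7 kcal/mol or less; of the 61 pairs with a called gap at B3LYP-D3(BJ)/def2-SVP the order is the same at B3LYP-D3(BJ)/def2-TZVP for 59, the other way round for none and too close to call for 2; this pair is one of those counted. Should a further pair of this class come up, take the gap at B3LYP-D3(BJ)/def2-SVP as the estimate of the gap at B3LYP-D3(BJ)/def2-TZVP, usually to within 0.7 kcal/mol; a single barrier moves no further here than a gap: 0.2 kcal/mol in the median against 0.3 kcal/mol; how true either level is lies outside these numbers. With 0.2 kcal/mol, the move of this pair's gap lies within the allowance of 0.7 kcal/mol; the pair's order holds: the 4-fluorophenyl member has the lower barrier at B3LYP-D3(BJ)/def2-SVP and at B3LYP-D3(BJ)/def2-TZVP.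

How often such an estimate holds was counted on some computed cases of the class; for further cases it may hold less often.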